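`NC(=O)/[C:8](=[N:1]/[C:6](=O)[CH3:7])[CH3:9]`

At the saddle point the reacting atoms form a ring of six: H9, C9, C8, N1, C6 and C7. The reactant `NC(=O)/[C:8](=[N:1]/[C:6](=O)[CH3:7])[CH3:9]` holds all of them in one chain. C8 carries the methyl group C9, the primary amide group and a double bond to N1; N1 is bonded to the carbonyl carbon C6 of an acetyl group, whose methyl carbon is C7. The products are methane, `[CH4:7]`, and the isocyanate `NC(=O)[C:8]([N:1]=[C:6]=O)=[CH2:9]`. Reading one structure against the other gives the changes. H9 leaves one methyl carbon for the other: C9-H9 breaks and C7-H9 forms. The bond C7-C6 breaks, so the acetyl methyl group departs with the hydrogen as methane. Along the rest of the chain the double bonds move by one place. C9-C8 rises to a double bond, C8-N1 drops to a single bond, and C6-N1 rises to a double bond, which leaves C6 doubly bonded to nitrogen and to oxygen. The amide group on C8 is the same on both sides of the arrow.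

The saddle point and the minima on both sides of it were optimised at B3LYP-D3(BJ)/def2-SVP in the gas phase; every other level enters as a single point on those structures. How high is the barrier for breaking a carbon-carbon and a carbon-hydrogen bond in one ring of changing bonds? By how much does that number differ from one level to another? For the energies one convention applies: barriers are counted from the minimum at the reactant end of the path; unless something else is named they are given in electronic energy, in the gas phase, at B3LYP-D3(BJ)/def2-SVP.

The shifts come before the barriers, each counted from the level of the geometry. Leaving out the dispersion term while keeping the basis set is the first change: in electronic energy in the gas phase, the change from B3LYP-D3(BJ)/def2-SVP to B3LYP/def2-SVP//B3LYP-D3(BJ)/def2-SVP moves the barrier, counted from the minimum at the reactant end of the path, by 1.0 kcal/mol, which counts as about the same. The next level has another functional and another basis set: in electronic energy in the gas phase, the change from B3LYP-D3(BJ)/def2-SVP to M06-2X/def2-TZVP//B3LYP-D3(BJ)/def2-SVP raises the barrier, counted from the minimum at the reactant end of the path, by 5.3 kcal/mol. For the last of the levels, in electronic energy in the gas phase, the change from B3LYP-D3(BJ)/def2-SVP to ωB97M-V/def2-TZVP//B3LYP-D3(BJ)/def2-SVP raises the barrier, counted from the minimum at the reactant end of the path, by 6.7 kcal/mol.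

Now the barriers themselves, in the same order of levels. The climb from the reactant minimum to the ring of reacting atoms comes out as a 67.4 kcal/mol barrier in electronic energy above the minimum at the reactant end of the path at B3LYP-D3(BJ)/def2-SVP in the gas phase. Next stands a 68.4 kcal/mol barrier in electronic energy above the minimum at the reactant end of the path at B3LYP/def2-SVP//B3LYP-D3(BJ)/def2-SVP in the gas phase. The third level yields a 72.8 kcal/mol barrier in electronic energy above the minimum at the reactant end of the path at M06-2X/def2-TZVP//B3LYP-D3(BJ)/def2-SVP in the gas phase. The series closes with a 74.1 kcal/mol barrier in electronic energy above the minimum at the reactant end of the path at ωB97M-V/def2-TZVP//B3LYP-D3(BJ)/def2-SVP in the gas phase.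

What does the step cost between its two end points, methane and the isocyanate lying beside each other at the product end? The optimised minima are separated by a reaction energy of 9.5 kcal/mol in electronic energy between the minima at the two ends of the path at B3LYP-D3(BJ)/def2-SVP in the gas phase. On the same structures the calculation finds a reaction energy of 8.4 kcal/mol in electronic energy between the minima at the two ends of the path at B3LYP/def2-SVP//B3LYP-D3(BJ)/def2-SVP in the gas phase. Then comes a reaction energy of 10.8 kcal/mol in electronic energy between the minima at the two ends of the path at M06-2X/def2-TZVP//B3LYP-D3(BJ)/def2-SVP in the gas phase. The remaining value is a reaction energy of 12.6 kcal/mol in electronic energy between the minima at the two ends of the path at ωB97M-V/def2-TZVP//B3LYP-D3(BJ)/def2-SVP in the gas phase.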